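`FC(F)(F)c1cccc([N:5]=[N+:9]=[N-:8])c1.C[C:6]#[C:2]Br>>C[c:6]1[n:5](-c2cccc(C(F)(F)F)c2)[n:9][n:8][c:2]1Br`

`CC(C)(C)[N:5]=[N+:9]=[N-:8].C[C:6]#[C:2]Br>>CC(C)(C)[n:5]1[n:9][n:8][c:2](Br)[c:6]1C`

The two reactions drawn here belong to one class: read from left to right, each is a 1,3-dipolar cycloaddition of an azide to an alkyne.

The single change between the two structures is the group on N5: the 3-(trifluoromethyl)phenyl member carries a substituted benzene ring there, and the tert-butyl member a tert-butyl group. Each azide is a chain of three nitrogen atoms, N5, N9 and N8, drawn with a positive formal charge on the middle atom N9 and a negative formal charge on the terminal atom N8. The partner is the same molecule in both reactions: a propyne with a methyl group on C6 and a bromine atom on C2, the two carbons joined by a triple bond. In both reactions two bonds form, N5-C6 and N8-C2, and no bond is drawn as breaking. The varied group stands directly on N5, an atom that takes on a new bond. In the tert-butyl member, N5 is bonded to a quaternary carbon bearing three methyl groups. In the 3-(trifluoromethyl)phenyl member, N5 is bonded to a ring carbon, and the trifluoromethyl group stands on the ring meta to that carbon. Each product is a triazole, a five-membered ring of N5, N9, N8, C2 and C6, with the varied group on N5, the methyl group on C6 and the bromine atom on C2.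

Both members' barriers are counted from the separated molecules; gaps of 1.0 kcal/mol or less are left uncalled; the kind of energy and the level stay the same throughout: electronic energy, at B3LYP-D3(BJ)/def2-SVP; the energies in both media rest on the geometries optimised in the gas phase. In the gas phase the barrier is 15.8 kcal/mol for the 3-(trifluoromethyl)phenyl member and 17.6 kcal/mol for the tert-butyl member; the gap is 1.8 kcal/mol, and the lower barrier is the 3-(trifluoromethyl)phenyl member's. The barriers in a conductor-like polarizable continuum model of toluene are 16.5 kcal/mol for the 3-(trifluoromethyl)phenyl member and 18.2 kcal/mol for the tert-butyl member; the 3-(trifluoromethyl)phenyl member's is the lower by 1.7 kcal/mol. With the change of medium the 3-(trifluoromethyl)phenyl member's barrier moves by +0.7 kcal/mol and the tert-butyl member's by +0.6 kcal/mol: the gap (the tert-butyl member's barrier less the 3-(trifluoromethyl)phenyl member's) goes from +1.8 kcal/mol to +1.7 kcal/mol and so moves by 0.1 kcal/mol. With 420 pairs of 327 reactions of this class counted, 1.2 kcal/mol is the median size of a barrier's move and 0.2 kcal/mol that of a gap's; eight of ten gaps move by 0.5 kcal/mol or less; the order that is called in the gas phase, in 226 pairs, stands in the conductor-like model of toluene in 201, is turned round in none and is too close to call in 25; this pair is one of those counted. For a further pair of this class, the gap in the gas phase stands for the gap in the conductor-like model of toluene, give or take 0.5 kcal/mol in eight cases of ten; the barriers themselves move at least twice as far: 1.2 kcal/mol in the median against 0.2 kcal/mol; the 0.5 kcal/mol comes from the spread of the gaps' moves and holds nothing of the error of the continuum model. This pair's gap moves by 0.1 kcal/mol, within the 0.5 kcal/mol that eight of ten keep; the 3-(trifluoromethyl)phenyl member has the lower barrier in the gas phase and in the conductor-like model of toluene alike: the order holds.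

How often such an estimate holds was counted on some computed cases of the class; for further cases it may hold less often.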